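Which bonds change, and between which atoms, when this tetrazole gives up dinitrogen, and what barrier does the calculation find for the step?

In `C[n:1]1[n:5][n:7][c:2](-c2ccccc2-c2cccc(F)c2)[n:6]1>>C[N-:1][N+:6]#[C:2]c1ccccc1-c1cccc(F)c1.[N:5]#[N:7]`, a methyl group sits on the ring nitrogen N1 and an aryl group on the ring carbon C2. The step drawn here, read from left to right, is a loss of dinitrogen from a 2-substituted tetrazole to a nitrile imine.

The ring of the tetrazole `C[n:1]1[n:5][n:7][c:2](-c2ccccc2-c2cccc(F)c2)[n:6]1` has five atoms, four nitrogens and one carbon, in the sequence N1, N5, N7, C2, N6, with N6 closing the ring back to N1. The aryl group on C2 is a benzene ring that carries, ortho to C2, a fluorophenyl group, whose fluorine stands meta to the bond joining the two aryl rings.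

Two ring bonds break: C2-N7 and N1-N5. They lie at the two ends of the neighbouring pair N5 and N7, and that pair makes up the second product, `[N:5]#[N:7]`, in which N5-N7 is drawn as a triple bond. The remaining atoms of the ring form the open chain of C2, N6 and N1 in `C[N-:1][N+:6]#[C:2]c1ccccc1-c1cccc(F)c1`. In that chain C2-N6 is drawn as a triple bond, N6 bears a formal positive charge and N1 a formal negative charge. The aryl group stands at the carbon end of the chain and the methyl group at the nitrogen end.

As its zero a barrier has the reactant at its lowest located minimum; one level serves throughout, B3LYP-D3(BJ)/def2-SVP, and the energies are electronic; no structure was relaxed in a solvent model: each such model acts on the gas-phase geometries as they are. The barrier of this step is 45.5 kcal/mol in a conductor-like polarizable continuum model of acetonitrile, 46.4 kcal/mol in the SMD (solvation model based on density) continuum model of acetonitrile, a shift of +0.9 kcal/mol with the change of model. Among the steps counted for the class, 274 in all, the shifts centre on a median of +1.1 kcal/mol, with eight of ten inside +0.7 kcal/mol to +1.3 kcal/mol; this step, itself counted, lies within that span. For a further step that belongs to this class, add 1.1 kcal/mol to its barrier in the conductor-like model of acetonitrile to estimate the one in the SMD model of acetonitrile; the margin on that is 0.4 kcal/mol, the span's greatest distance from the median; the margin is on the shift alone, not on how true either model is. Worked through for this step, 45.5 kcal/mol plus 1.1 kcal/mol equals 46.6 kcal/mol, while the SMD model of acetonitrile gives 46.4 kcal/mol, and that leaves 0.2 kcal/mol, inside the margin; without the 1.1 kcal/mol of the rule the gap is 0.9 kcal/mol.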